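Begin with the groups on the reacting atoms of this step: `C=C/[CH:4]=[N+:5](/C)[CH2-:1].FC(F)(F)[CH:3]=[CH2:9]>>C=C[C@@H:4]1[N:5](C)[CH2:1][C@H:3](C(F)(F)F)[CH2:9]1`. What does the left side hold? You have two molecules. One, `C=C/[CH:4]=[N+:5](\[CH2-:1])C`, carries a vinyl group on C4 and a methyl group on N5. Its C1 is a methylene end with a formal negative charge, and N5 has a formal positive charge. The other, `[CH2:9]=[CH:3]C(F)(F)F`, is an alkene with a trifluoromethyl group on C3 and a methylene end at C9. As drawn, from left to right, this step is a 1,3-dipolar cycloaddition of an azomethine ylide to an alkene.

And the right side? You find one neutral molecule, `C=C[C@H:4]1[CH2:9][C@@H:3](C(F)(F)F)[CH2:1][N:5]1C`, with a saturated ring of five atoms: four carbons and one nitrogen. Which bonds are new? C4-C9 forms, joining the vinyl-bearing carbon to the methylene end of the alkene. C1-C3 forms as well, joining the methylene end of the ylide to the carbon with the trifluoromethyl group. What is gone? The double bonds: C4-N5 drops to a single bond, and C9-C3 drops to a single bond. The two formal charges are gone too. Now look at the new ring once more: C3 and C4 are drawn as stereocentres, each with a defined configuration.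

A reaction energy is the difference between the separate, relaxed molecules of the two sides; both levels are run on one set of geometries, from B3LYP-D3(BJ)/def2-SVP; the energies are electronic, in the gas phase. This step's reaction energy is -68.0 kcal/mol at M06-2X/def2-TZVP and -72.9 kcal/mol at ωB97M-V/def2-TZVP; the shift is -4.9 kcal/mol. Over 449 counted steps of this class, the median shift is -4.5 kcal/mol, with eight of ten between -5.3 kcal/mol and -3.6 kcal/mol; this step, one of those counted, lies inside that span. For a further step of this class, the estimate of the reaction energy at ωB97M-V/def2-TZVP is the value at M06-2X/def2-TZVP less 4.5 kcal/mol, give or take 0.9 kcal/mol, that span's farthest reach from its median; such a margin covers the move from one level to the other and says nothing of the error left at the second. On this step: -68.0 kcal/mol less 4.5 kcal/mol gives -72.5 kcal/mol, against -72.9 kcal/mol at ωB97M-V/def2-TZVP, 0.4 kcal/mol away, inside the margin.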